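In `C[C@]1(C=O)C[C@:9]2(C)[N:6]=[CH:2][C@H:7]1[N:4]=[N:5]2>>C[C@]1(C=O)C[C:9](C)=[N:6][CH:2]=[CH:7]1.[N:4]#[N:5]`, the reacting carbon C9 bears a methyl group and a methylene neighbour, while the reacting carbon C7 bears one hydrogen and stands next to a quaternary carbon that carries a methyl group and a formyl group. The step drawn here, read from left to right, is a retro-Diels-Alder loss of dinitrogen from the bicyclic adduct of an azine and an alkene. The reactant `C[C@@:9]12C[C@](C)(C=O)[C@@H:7]([CH:2]=[N:6]1)[N:4]=[N:5]2` is a bicycle with C9 and C7 as its bridgeheads, joined by three bridges of two atoms each. One bridge is the pair N5 and N4, joined by a double bond, with N5 bonded to C9 and N4 bonded to C7. A second bridge is an imine unit: N6 is bonded to C9 and carries a double bond to C2, and C2, which bears one hydrogen, is bonded to C7. The third bridge is the methylene carbon on C9 and the quaternary carbon on C7, two atoms without labels, and no bond of theirs changes. Any two bridges close a six-membered ring through the bridgeheads. Two bonds break in this step, C9-N5 and N4-C7, and these are the only links from the nitrogen pair to the rest of the molecule. N5-N4 rises to a triple bond, and the pair departs as dinitrogen. In the remaining ring, C9-N6 rises to a double bond, C2-N6 drops to a single bond and C7-C2 rises to a double bond. No atom pair gains a bond that is absent from the reactant. The organic product `C[C:9]1=[N:6][CH:2]=[CH:7][C@@](C)(C=O)C1` is a single six-membered ring whose two double bonds are linked through C2-N6: C9 now bears its methyl group, N6 bears nothing beyond its two ring bonds, and C2 and C7 bear one hydrogen each. Both barriers count from the reactant at its lowest located minimum, at B3LYP-D3(BJ)/def2-SVP, with geometries and harmonic frequencies of that level, as an ideal gas at 298.15 K and 1 atm; in this class one molecule passes through the saddle point. Added here are the changes in zero-point energy and thermal enthalpy and the entropy term, which is minus the temperature times the change in entropy. A correction of -2.1 kcal/mol leads from 6.9 kcal/mol in electronic energy to 4.8 kcal/mol in free energy. One molecule keeps its translation and nearly all its rotation: the entropy term alone comes to -0.5 kcal/mol. Over 214 counted reactions of the class: a median of -2.2 kcal/mol, -2.4 kcal/mol to -1.9 kcal/mol for four in five; here it lies inside that range. What to try on a further reaction of the class: take off 2.2 kcal/mol, allow a margin of 0.3 kcal/mol; at least four cases in five stayed inside that. Here: 4.7 kcal/mol with the median correction, 4.8 kcal/mol by the calculation: 0.1 kcal/mol apart, inside the margin.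

How often such an estimate holds was counted on some computed cases of the class; for further cases it may hold less often.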